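Let us start with what the forecaster could see, and what it could not. It had the two drawn structures, the list of bonds that change, the method and the question. It had no number from the calculation.

We put the reactant on the board, `C/[C:8](=[CH:3]/N)[CH2:6][CH:2]=O`, and the product next to it, `C[C:8]([C@@H:3](N)[CH:2]=O)=[CH2:6]`. The formyl carbon C2 sits on the methylene carbon C6. C6 is attached to C8, which carries a methyl group and is doubly bonded to C3, and C3 bears the amino group. In the product C2 sits on C3. C6-C2 breaks, and C2-C3 forms. On paper the double bond moves across from one side of C8 to the other. The reacting atoms C2, C3, C8 and C6 form a ring of four atoms at the transition state.

Now the forecast. The forecaster reasoned that a shift of this kind through so compact an arrangement should be costly, because the migrating carbon would have to be partly bonded to both termini while the allylic pi system is disturbed. It argued that the amino group on C3 would push density into the frame, and that the carbonyl on C2 could take density up as it leaves C6. To the forecaster this polarisation should bring the barrier below that of a plain hydrocarbon shift. It also expected the loss of enamine conjugation and the bridged geometry to keep the cost up.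

On the position of the saddle point, the forecaster thought that the product should lie above the reactant, since the reactant would have the conjugated and more substituted alkene. It concluded that the transition state should be displaced toward the product. It therefore expected the forming contact to be the shorter of the two.

We turn to the optimised saddle point, bond by bond. For the new bond we find a C2-C3 distance of 2.11 Å at the transition state, on its way to a C2-C3 distance of 1.54 Å at the product end of the path. The blind forecast of 2.10 Å for C2-C3 at the transition state was 0.01 Å too short, which counts as a hit. The bond that is given up starts from a C6-C2 distance of 1.51 Å at the reactant end of the path, and the saddle point shows a C6-C2 distance of 2.16 Å at the transition state. On that distance, the forecast of 2.30 Å for C6-C2 was 0.14 Å too long, which counts as a hit.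

Lengths are one measure; how much bonding is left is another. A word on definitions: bond orders are Wiberg bond orders in the IAO basis and charges are IAO charges, at B3LYP-D3(BJ)/def2-SVP. In these terms, C2-C3 has made 35% of its change in bond order at the transition state, while C6-C2 has made 62% of its change in bond order. Over the pair, the two forming and breaking bonds have made 49% of their change in bond order on average. As to where the saddle point lies along the path, the blind forecast that the transition state would be late does not hold: this is a central transition state.

The motion through the saddle point has a single imaginary frequency of 630i cm-1, and the path runs in one stage.

What remains is the height. The convention for the energies: what follows is electronic energy at M06-2X/def2-TZVP on geometries from B3LYP-D3(BJ)/def2-SVP in the gas phase wherever nothing else is named, with each barrier counted from the minimum at the reactant end of the path. Between the two ends the calculation finds a reaction energy of 7.8 kcal/mol in electronic energy between the minima at the two ends of the path at M06-2X/def2-TZVP//B3LYP-D3(BJ)/def2-SVP in the gas phase. For the climb itself we write down a barrier in electronic energy above the minimum at the reactant end of the path at M06-2X/def2-TZVP//B3LYP-D3(BJ)/def2-SVP in the gas phase that comes to 60.9 kcal/mol. The blind forecast of 36.0 kcal/mol for the barrier in electronic energy above the minimum at the reactant end of the path at M06-2X/def2-TZVP//B3LYP-D3(BJ)/def2-SVP in the gas phase was 24.9 kcal/mol too low.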